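Which bonds have to be made and which broken in `COCc1ccc([C:2]#[N+:1][S-:3])cc1.[CH:5]#[CH:7]>>COCc1ccc(-[c:2]2[n:1][s:3][cH:7][cH:5]2)cc1`?

Start with the new ones: C2-C5 and S3-C7 have to be made. As drawn, from left to right, this step is a 1,3-dipolar cycloaddition of a nitrile sulfide to an alkyne.

Take the left-hand molecule, `COCc1ccc([C:2]#[N+:1][S-:3])cc1`, whose reacting atoms form the chain C2, N1, S3. C2 is triple-bonded to N1, N1 bears a formal positive charge, and S3, bonded to N1 alone, bears a formal negative charge. C2 also carries a benzene ring, and the position para to C2 on that ring holds a methoxymethyl group. The other molecule, `[CH:5]#[CH:7]`, is acetylene: two carbons, C5 and C7, joined by a triple bond, each with one hydrogen. C5 and C7 are alike as drawn, so the product is the same whichever of them bonds to C2.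

The product side has one neutral molecule, `COCc1ccc(-[c:2]2[cH:5][cH:7][s:3][n:1]2)cc1`, with a five-membered ring of C2, N1, S3, C7 and C5, and the two formal charges are gone. C2-C5 is a carbon-carbon bond and S3-C7 a sulfur-carbon bond, each joining an end of one molecule to an end of the other. As for what has to be broken, the drawing shows no bond gone between any two labelled atoms. The carbon-nitrogen and carbon-carbon triple bonds of the left side stand in the ring as bonds drawn double in a Kekulé form.

Each reaction energy is taken between the separate, relaxed molecules of the two sides; electronic energies in the gas phase are used throughout; only the level of the energy changes: the geometries are those of B3LYP-D3(BJ)/def2-SVP. This step's reaction energy is -82.0 kcal/mol at M06-2X/def2-TZVP and -88.0 kcal/mol at ωB97M-V/def2-TZVP; the shift is -6.0 kcal/mol. Among the 396 steps counted for this class, shifts run from -7.8 kcal/mol to -5.9 kcal/mol in eight cases of ten, with a median of -6.8 kcal/mol; this step is among those counted and lies inside that span. For a further step of this class, take 6.8 kcal/mol off its reaction energy at M06-2X/def2-TZVP to estimate the one at ωB97M-V/def2-TZVP, allowing 1.0 kcal/mol (how far the span above reaches from its median); the margin is on the shift between the two levels alone, not on how accurate either level is. This step by the rule: -82.0 kcal/mol less 6.8 kcal/mol comes to -88.8 kcal/mol, where ωB97M-V/def2-TZVP gives -88.0 kcal/mol, 0.8 kcal/mol away, inside the margin.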